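`C[Si](C)(C)C[N:3]=[N+:1]=[N-:5].O=[N+]([O-])[CH:6]=[CH2:8]`

In the azide, N3 carries the trimethylsilylmethyl group through a methylene carbon, N1 is the central nitrogen and N5 is the bare end. In the alkene, C6 carries the nitro group and C8 is the unsubstituted methylene end. Drawn in full: `C[Si](C)(C)C[N:3]=[N+:1]=[N-:5].O=[N+]([O-])[CH:6]=[CH2:8]>>C[Si](C)(C)C[N:3]1[N:1]=[N:5][C@H:6]([N+](=O)[O-])[CH2:8]1`. N3-C8 and N5-C6 are the two new bonds, and C8-C6 and N1-N3 each drop to a single bond. The product is drawn with a five-membered ring. As drawn, from left to right, this step is a 1,3-dipolar cycloaddition of an azide to an alkene.

The forecaster reasoned that the trimethylsilylmethyl group should raise the azide's highest occupied orbital and the nitro group should lower the alkene's lowest unoccupied orbital. A small orbital gap should then put the barrier below that of an unactivated alkene. Still, the forecaster expected a real barrier, since the azide would have to bend and the alkene would have to pyramidalize. For the reaction energy, the forecaster reasoned that two pi bonds would give way to two sigma bonds and that this exchange should release energy. The nitro group's lost conjugation with the alkene would trim the gain slightly.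

So how high is the climb? What follows is electronic energy at ωB97M-V/def2-TZVP on geometries from B3LYP-D3(BJ)/def2-SVP in the gas phase, with each barrier counted from the separated molecules, wherever nothing else is named. The calculation arrives at a barrier of 12.3 kcal/mol above the separated molecules, in electronic energy at ωB97M-V/def2-TZVP//B3LYP-D3(BJ)/def2-SVP in the gas phase. The blind forecast of 12.0 kcal/mol for the barrier in electronic energy above the separated molecules at ωB97M-V/def2-TZVP//B3LYP-D3(BJ)/def2-SVP in the gas phase proved 0.3 kcal/mol too low, which counts as a hit.

Same saddle point, other kinds of energy. Zero-point energy comes next, giving a barrier of 13.9 kcal/mol above the separated molecules, in electronic energy with zero-point energy at ωB97M-V/def2-TZVP//B3LYP-D3(BJ)/def2-SVP in the gas phase. Enthalpy stands at a barrier of 13.1 kcal/mol above the separated molecules, in enthalpy at ωB97M-V/def2-TZVP//B3LYP-D3(BJ)/def2-SVP in the gas phase. Free energy is the next stop, with a barrier of 27.8 kcal/mol above the separated molecules, in free energy (harmonic, 1 atm) at ωB97M-V/def2-TZVP//B3LYP-D3(BJ)/def2-SVP in the gas phase. Treating the low modes brings a barrier of 28.0 kcal/mol above the separated molecules, in free energy (low modes after Grimme, 1 atm) at ωB97M-V/def2-TZVP//B3LYP-D3(BJ)/def2-SVP in the gas phase. The standard state of a free energy for dissolved species is the reference concentration at which each species is counted, a fixed amount per litre in place of a fixed gas pressure. On that footing the harmonic treatment gives a barrier of 25.9 kcal/mol above the separated molecules, in free energy (harmonic, 1 M) at ωB97M-V/def2-TZVP//B3LYP-D3(BJ)/def2-SVP in the gas phase. With the low modes the figure is a barrier of 26.1 kcal/mol above the separated molecules, in free energy (low modes after Grimme, 1 M) at ωB97M-V/def2-TZVP//B3LYP-D3(BJ)/def2-SVP in the gas phase.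

Now the method, on unchanged geometries. Keeping the structures of the saddle point and of the minima on both sides as B3LYP-D3(BJ)/def2-SVP gave them, the barrier in electronic energy above the separated molecules in the gas phase is 5.4 kcal/mol at B3LYP-D3(BJ)/def2-SVP, 13.5 kcal/mol at B3LYP/6-31G(d), 10.8 kcal/mol at B3LYP-D3(BJ)/def2-TZVP and 12.3 kcal/mol at ωB97M-V/def2-TZVP. Set against B3LYP-D3(BJ)/def2-SVP, B3LYP/6-31G(d)//B3LYP-D3(BJ)/def2-SVP raises the barrier, counted from the separated molecules, by 8.1 kcal/mol; both barriers are in electronic energy in the gas phase. Likewise, set against B3LYP-D3(BJ)/def2-SVP, B3LYP-D3(BJ)/def2-TZVP//B3LYP-D3(BJ)/def2-SVP raises the barrier, counted from the separated molecules, by 5.4 kcal/mol; both barriers are in electronic energy in the gas phase.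

Continuum solvent comes last. At B3LYP-D3(BJ)/def2-SVP, in electronic energy, a conductor-like polarizable continuum model of acetonitrile in place of the gas phase raises the barrier, counted from the separated molecules, by 1.3 kcal/mol. At B3LYP-D3(BJ)/def2-SVP, in electronic energy, the SMD (solvation model based on density) continuum model of acetonitrile in place of the gas phase moves the barrier, counted from the separated molecules, by 0.1 kcal/mol: the two values count as about the same. At B3LYP-D3(BJ)/def2-SVP, in electronic energy, a conductor-like polarizable continuum model of toluene in place of the gas phase moves the barrier, counted from the separated molecules, by 0.9 kcal/mol: the two values count as about the same. At B3LYP-D3(BJ)/def2-SVP, in electronic energy, the SMD (solvation model based on density) continuum model of toluene in place of the gas phase moves the barrier, counted from the separated molecules, by 0.1 kcal/mol: the two values count as about the same.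

Then the product side. The path ends with a reaction energy that comes to -22.0 kcal/mol between the minima at the two ends of the path, in electronic energy at B3LYP-D3(BJ)/def2-SVP in the gas phase. The step has a reaction energy that comes to -26.0 kcal/mol between the minima at the two ends of the path, in electronic energy at ωB97M-V/def2-TZVP//B3LYP-D3(BJ)/def2-SVP in the gas phase. It also has a reaction energy that comes to -31.3 kcal/mol between the separate, relaxed molecules of the two sides, in electronic energy at ωB97M-V/def2-TZVP//B3LYP-D3(BJ)/def2-SVP in the gas phase. The blind forecast of -28.0 kcal/mol for the reaction energy in electronic energy between the separate, relaxed molecules of the two sides at ωB97M-V/def2-TZVP//B3LYP-D3(BJ)/def2-SVP in the gas phase proved 3.3 kcal/mol too high.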